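`[BH3-:6][NH3+:1].c1coc([CH:3]=[O:2])n1`

Look at the drawing and begin with what sits on the reacting atoms. On one side you have a boron atom, B6, bonded to a nitrogen atom, N1. B6 carries three hydrogens, one of them H6, and N1 carries three hydrogens, one of them H1. The drawing puts a formal negative charge on B6 and a formal positive charge on N1. The other partner has an aldehyde group: a carbon, C3, double-bonded to an oxygen, O2, with one hydrogen on C3. What stands next to C3? A carbon of a five-membered ring, and that ring carbon sits between the ring oxygen and the ring nitrogen. The two remaining ring atoms are carbons, each with one hydrogen.

Written with its labels, the reaction is `[BH3-:6][NH3+:1].c1coc([CH:3]=[O:2])n1>>[BH2:6][NH2:1].c1coc([CH2:3][OH:2])n1`.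

Now go through the two sides atom by atom. Where does H6 end up? On C3. And H1? On O2. So the aldehyde group takes up two hydrogens, one from boron and one from nitrogen. Count the changes: two bonds form, two break, and the carbon-oxygen double bond drops to a single bond. What is left on the right? B6 stays bonded to N1, each now bears two hydrogens, and the formal charges are gone. Beside it stands an alcohol, with two hydrogens on C3 and the former H1 on O2, attached to the same five-membered ring. All of this belongs to one step. How high is its barrier?

No structure was relaxed in a solvent: each number there rests on single points at the gas-phase geometries and is set against the gas phase; energies are electronic, at B3LYP-D3(BJ)/def2-SVP, the barrier counted from the complex of the two partners; 0.5 kcal/mol or less counts as about the same. The calculation gives this step a barrier of 12.1 kcal/mol in the gas phase. For acetonitrile, the conductor-like model raises the barrier by 3.4 kcal/mol; SMD raises it by 4.9 kcal/mol. For toluene, the conductor-like model raises the barrier by 1.9 kcal/mol; SMD raises it by 2.3 kcal/mol. Of the two solvents in the conductor-like model, acetonitrile gives the higher barrier, by 1.5 kcal/mol. The charges are IAO charges. The named atoms are, as drawn, the boron B6, the nitrogen N1, the aldehyde carbon C3, the aldehyde oxygen O2 and the hydrogens H6 and H1; at them H6-C3 and H1-O2 form, B6-H6 and H1-N1 break, and C3-O2 drops to a single bond. The named atoms bear about as much charge, whatever its sign, at the transition state as at the reactant end of the path. Take 100 steps computed alike whose named atoms bear about as much charge, signs aside, at the transition state: acetonitrile in the conductor-like model lowers the barrier in 51 of them, leaves it about the same in 33 and raises it in 16; this step is among the 16 with the higher barrier; in SMD acetonitrile raises this step's barrier.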